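The forecaster saw only the structures, the bonds that change, the level and the medium, and it saw no number from the calculation. The step as drawn is `Fc1cc(F)cc([CH2:9][OH:5])c1.C1CC1[CH:1]=[O:7]>>Fc1cc(F)cc([CH:9]=[O:5])c1.C1CC1[CH2:1][OH:7]`. As drawn, from left to right, this step is an uncatalysed transfer of two hydrogens from an alcohol to a carbonyl group. Here partner A is `[OH:5][CH2:9]c1cc(F)cc(F)c1`, which bears H5, H9, O5 and C9, and partner B is `[O:7]=[CH:1]C1CC1`, which bears C1 and O7. On paper H9 moves from C9 to C1 and H5 moves from O5 to O7. C9-O5 rises to a double bond and C1-O7 drops to a single bond. Partner A carries two fluorine atoms on its benzene ring, and partner B carries a cyclopropane ring on its carbonyl carbon.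

The forecaster pictured H9 moving with its electron pair and H5 moving as a proton, in opposite directions around one cyclic arrangement. It reasoned that the step would need costly distortion at both reacting carbons. The forecaster argued that a charge separation should build up with nothing outside the ring to relieve it, since no metal or acid is on hand. The two fluorines should make H9 less willing to leave C9, and the cyclopropane ring should make C1 a poorer acceptor. Both effects should push the barrier upward from the plain case. The forecaster judged that the two sides should lie close in energy, since each holds one aldehyde and one alcohol of similar stability. It concluded that the transition state should be central. H9 should sit roughly midway between C9 and C1, with H9-C1 stretched well beyond its final length. H5 should stay somewhat closer to O5 than to O7, and H5-O7 would be moderately stretched.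

Energy comes next. Unless something else is named, barriers are counted from the complex of the two partners and given in electronic energy, in the gas phase, at ωB97M-V/def2-TZVP//B3LYP-D3(BJ)/def2-SVP. Bending the partners into their transition-state shapes has its price. The 49.9 kcal/mol of electronic energy to distort partner A, the 15.9 kcal/mol of electronic energy to distort partner B and the electronic interaction energy of -46.0 kcal/mol between them add up to the barrier of 19.8 kcal/mol in electronic energy above the separated molecules at B3LYP-D3(BJ)/def2-SVP in the gas phase. The figure to keep in mind for this step is a barrier of 38.5 kcal/mol at ωB97M-V/def2-TZVP//B3LYP-D3(BJ)/def2-SVP in the gas phase, in electronic energy, above the complex of the two partners. The blind forecast of 36.0 kcal/mol for the barrier in electronic energy above the complex of the two partners at ωB97M-V/def2-TZVP//B3LYP-D3(BJ)/def2-SVP in the gas phase turned out 2.5 kcal/mol too low.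

Now the saddle point itself, which comes with a single imaginary frequency of 1505i cm-1. For the hydrogen arriving at carbon, the optimised structure has H9-C1 at 1.35 Å at the transition state, set against H9-C1 at 1.11 Å at the product end of the path. The blind forecast of 1.38 Å for H9-C1 at the transition state turned out 0.03 Å too long, which counts as a hit. For the hydrogen arriving at oxygen, the same structure has H5-O7 at 1.17 Å, set against H5-O7 at 0.97 Å at the product end of the path. As for this oxygen contact, the blind forecast of 1.15 Å for H5-O7 at the transition state turned out 0.02 Å too short, which counts as a hit. Across the two breaking bonds the saddle point has H9-C9 at 1.35 Å and O5-H5 at 1.21 Å.

Bond orders help with the remaining question, and the charges are IAO charges and the bond orders are of Wiberg's kind, in the IAO basis, at B3LYP-D3(BJ)/def2-SVP. The bond order of H9-C1 at the transition state, 0.45, and that of H5-O7, 0.46, are about the same, and the bond order of H9-C9 at the transition state, 0.46, and that of O5-H5, 0.42, are about the same. The two carbon-oxygen bonds stand at a C9-O5 bond order of 1.31 at the transition state and a C1-O7 bond order of 1.30. The four forming and breaking bonds have made 50% of their change in bond order on average, and the computed structure has a synchronicity of 0.99 at the transition state. On the look of the saddle point, the blind forecast that the transition state would be central holds: the saddle point is central.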